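Look at `O=[C:5]1[C@@H:6]2[CH:1]=[C:8](c3ccccc3)[C@H:2]([O:9]1)[C:4](C(F)(F)F)=[CH:3]2>>O=[C:5]=[O:9].FC(F)(F)[c:4]1[cH:2][c:8](-c2ccccc2)[cH:1][cH:6][cH:3]1` and read the groups around the reacting atoms. C2 carries the ring oxygen O9, and both of its carbon neighbours bear a substituent: C8 has the phenyl group and C4 has the trifluoromethyl group. C5 is the carbonyl carbon, joined to O9 and to C6. C6 is also bonded to C1 and C3, and C1-C8 and C3-C4 are the two carbon-carbon double bonds as drawn.

Which bonds break? You can see them at once: C6-C5 and C2-O9. C5 and O9 leave as carbon dioxide, and the remaining six carbons become a benzene ring. The step drawn here, read from left to right, is a retro-Diels-Alder loss of carbon dioxide from the bicyclic adduct of a 2-pyrone and an alkyne.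

What should this change be worth in energy? The forecaster reasoned that a bicyclic frame going over to a flat benzene ring and a very stable small molecule should be strongly favourable. And how high should the climb be? The forecaster thought that C2-O9 should stretch first as the weaker bond. It reasoned that the phenyl-bearing C8 should help to stabilise positive charge on C2, but was probably mistaken to count on the phenyl group, which sits on the middle carbon of an allyl unit and cannot delocalise that charge. It thought that the trifluoromethyl group on C4 should discourage that charge slightly, but, on the same premise, that the phenyl group should compensate. The forecaster argued that stabilisation from the forming benzene ring should moderate the barrier.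

Now you need a convention. What follows is electronic energy at ωB97M-V/def2-TZVP on geometries from B3LYP-D3(BJ)/def2-SVP in the gas phase wherever nothing else is named, with each barrier counted from the reactant at its lowest located minimum. For this saddle point the calculation finds a barrier in electronic energy above the reactant at its lowest located minimum at ωB97M-V/def2-TZVP//B3LYP-D3(BJ)/def2-SVP in the gas phase that comes to 20.6 kcal/mol. The blind forecast of 26.0 kcal/mol for the barrier in electronic energy above the reactant at its lowest located minimum at ωB97M-V/def2-TZVP//B3LYP-D3(BJ)/def2-SVP in the gas phase was 5.4 kcal/mol too high.

Now take the kinds of energy in turn. Zero-point energy is the vibrational energy that a molecule keeps even in its lowest vibrational state. With that term included, you have a barrier in electronic energy with zero-point energy above the reactant at its lowest located minimum at ωB97M-V/def2-TZVP//B3LYP-D3(BJ)/def2-SVP in the gas phase that comes to 18.7 kcal/mol. Moving on to enthalpy, you read a barrier in enthalpy above the reactant at its lowest located minimum at ωB97M-V/def2-TZVP//B3LYP-D3(BJ)/def2-SVP in the gas phase that comes to 18.9 kcal/mol. The harmonic treatment brings a barrier in free energy (harmonic, 1 atm) above the reactant at its lowest located minimum at ωB97M-V/def2-TZVP//B3LYP-D3(BJ)/def2-SVP in the gas phase that comes to 18.3 kcal/mol. Treat the low modes after Grimme and you reach a barrier in free energy (low modes after Grimme, 1 atm) above the reactant at its lowest located minimum at ωB97M-V/def2-TZVP//B3LYP-D3(BJ)/def2-SVP in the gas phase that comes to 18.4 kcal/mol. What about the standard state? The harmonic route then has a barrier in free energy (harmonic, 1 M) above the reactant at its lowest located minimum at ωB97M-V/def2-TZVP//B3LYP-D3(BJ)/def2-SVP in the gas phase that comes to 18.3 kcal/mol. The Grimme route has a barrier in free energy (low modes after Grimme, 1 M) above the reactant at its lowest located minimum at ωB97M-V/def2-TZVP//B3LYP-D3(BJ)/def2-SVP in the gas phase that comes to 18.4 kcal/mol.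

From where else can you count? The minimum at the reactant end of the path is a starting point of its own, and from it you get a barrier in electronic energy above the minimum at the reactant end of the path at ωB97M-V/def2-TZVP//B3LYP-D3(BJ)/def2-SVP in the gas phase that comes to 20.6 kcal/mol.

Where does the step lead? The path ends with a -47.6 kcal/mol reaction energy in electronic energy between the minima at the two ends of the path at ωB97M-V/def2-TZVP//B3LYP-D3(BJ)/def2-SVP in the gas phase. The same two ends have a -52.9 kcal/mol reaction energy in electronic energy between the minima at the two ends of the path at B3LYP-D3(BJ)/def2-SVP in the gas phase. You also find a -43.6 kcal/mol reaction energy in electronic energy between the separate, relaxed molecules of the two sides at ωB97M-V/def2-TZVP//B3LYP-D3(BJ)/def2-SVP in the gas phase. On the driving force, the blind forecast of -57.0 kcal/mol for the reaction energy in electronic energy between the separate, relaxed molecules of the two sides at ωB97M-V/def2-TZVP//B3LYP-D3(BJ)/def2-SVP in the gas phase was 13.4 kcal/mol too low.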